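In `C/[N:3]=[CH:1]/[CH:5]=[CH:8]\[O:6][C:4](=O)c1ccc(Cl)cc1>>C[N:3](/[CH:1]=[CH:5]\[CH:8]=[O:6])[C:4](=O)c1ccc(Cl)cc1`, the starting molecule has a methyl group on N3, and N3 is double-bonded to C1, a carbon that carries one hydrogen. C1 is joined by a single bond to C5, and C5 is double-bonded to C8. C5, in the middle of the chain, bears one hydrogen and no other group. C8 bears one hydrogen and the oxygen O6. O6 is the single-bonded oxygen of an ester: it is bonded to the acyl carbon C4, which has a carbonyl oxygen of its own and a benzene ring with chlorine at the position opposite C4. The chain O6, C8, C5, C1, N3 links the oxygen that holds the acyl group to the imine nitrogen at the far end. The acyl group crosses that chain in one step: N3-C4 forms and O6-C4 breaks. Along the chain, N3-C1 drops to a single bond, C1-C5 rises to a double bond, C5-C8 drops to a single bond, and C8-O6 rises to a double bond. In the product N3 is an amide nitrogen with C4 as its acyl carbon, and O6 is the oxygen of an aldehyde at C8.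

Of this reaction's class 36 reactions are computed by us and summarised on a card (the numbers of one class's reactions, counted together); each is, as drawn, a 1,5-shift of an acyl group from oxygen to nitrogen; these reactions all start from a 3-(methylimino)prop-1-enyl carboxylate, carbonate, carbamate or thiocarbonate, a 3-(methylimino)prop-1-enyl acetate with a group at position 2, a 3-iminoprop-1-enyl acetate with a carbon group other than methyl on nitrogen, or a 3-(methylimino)prop-1-enyl carboxylate with methyl at position 1 (the carbon that bears oxygen) and a carbon group at position 3 (the imine carbon). Electronic energies throughout, at ωB97M-V/def2-TZVP//B3LYP-D3(BJ)/def2-SVP in the gas phase; barriers are measured from the minimum at the reactant end of the path. 10.2 kcal/mol is the card's median barrier, and 7.3 kcal/mol to 15.5 kcal/mol holds eight of ten of its barriers. On its own members, one left out at a time, the card's estimate errs by 2.1 kcal/mol on the mean and stays within two kcal/mol for 58% of them. For this reaction, left out of the count, the card says 10.3 kcal/mol. For this reaction the calculation gives a barrier of 9.8 kcal/mol. That lies inside the span of the card's middle eight tenths. The estimate came out 0.5 kcal/mol too high, a miss smaller than the card's mean error of 2.1 kcal/mol. At the saddle point, in eight of ten of the card's reactions N3-C4 measures between 1.83 Å and 1.88 Å; the card's estimate is 1.84 Å, the calculated length 1.83 Å; in eight of ten of the card's reactions O6-C4 measures between 1.50 Å and 1.60 Å; the card's estimate is 1.55 Å, the calculated length 1.54 Å.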